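What do the two partners bring? In `CC[C:5]#[N+:9][O-:3]`, a nitrile oxide, C5 carries an ethyl group and is triple-bonded to N9. N9 bears the positive formal charge, and the terminal oxygen O3 bears the negative one. In `C[C:8]1=[CH:1]CCC1=O`, a cyclic enone, the double bond runs between C8 and C1 inside a five-membered ring. C8 carries a methyl group and stands next to the ketone carbon of the ring. C1 carries one hydrogen and stands next to a ring methylene group. The two ends of the alkene differ, and so do the two ends of the nitrile oxide.

Which bonds can form? The three atoms C5, N9 and O3 can add across C8 and C1 in two orientations, and each orientation closes a ring of five atoms. On path 2, C5-C1 and O3-C8 form, and the product is `CCC1=NO[C@@]2(C)C(=O)CC[C@@H]12`. The whole change on this path is `CC[C:5]#[N+:9][O-:3].C[C:8]1=[CH:1]CCC1=O>>CC[C:5]1=[N:9][O:3][C@@:8]2(C)C(=O)CC[C@@H:1]12`. On path 1, C5-C8 and O3-C1 form, and the product is `CC[C:5]1=[N:9][O:3][C@H:1]2CCC(=O)[C@@:8]12C`. On both paths C8-C1 drops to a single bond, and C5-N9 drops from a triple to a double bond. In either product C8 has four carbon or oxygen neighbours: on path 2 one of them is O3, and on path 1 one of them is C5 with its ethyl group.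

What would one expect from the structures alone? The forecaster reasoned that the ketone would leave the alkene poor in electrons. It reasoned that the filled orbital of the dipole and the empty orbital of the enone would control the addition. The forecaster mistakenly expected the largest coefficient of that filled orbital on C5, though in a nitrile oxide the largest lies on the oxygen. It expected the empty orbital to be polarized toward C1. It reasoned that the methyl group would make C8 the poorer acceptor. On that mistaken premise about C5, matching the large coefficients should favour C5-C1, the bond of path 2. The forecaster argued that path 1 would force the substituted C5 onto the already substituted C8. It reasoned that on path 2 the bare oxygen would approach C8 and that this approach would be felt much less. The forecaster expected that path 2 would have the lower barrier, and it guessed at the size of the gap.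

How high are the two barriers? The level is ωB97M-V/def2-TZVP//B3LYP-D3(BJ)/def2-SVP in the gas phase and the energies are given in electronic energy, unless something else is named; a barrier is counted from the separated molecules. The blind forecast that path 2 would have the lower barrier does not hold: the barrier in electronic energy above the separated molecules at ωB97M-V/def2-TZVP//B3LYP-D3(BJ)/def2-SVP in the gas phase on path 2, 14.2 kcal/mol, is higher than that on path 1, 11.1 kcal/mol. On the size of the gap, the blind forecast of 3.0 kcal/mol for the gap by which path 2 would lie below the other, both barriers taken in electronic energy above the separated molecules at ωB97M-V/def2-TZVP//B3LYP-D3(BJ)/def2-SVP in the gas phase, came out 6.1 kcal/mol too large.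

What do the two transition states look like? The charges are IAO charges and the bond orders are of Wiberg's kind, in the IAO basis, at B3LYP-D3(BJ)/def2-SVP. The optimised structures have C5-C1 at 2.13 Å and O3-C8 at 2.42 Å at the transition state of path 2. Beside these stand C5-C8 at 2.21 Å and O3-C1 at 2.16 Å at the transition state of path 1. O3-C1 and C5-C8 are about equally far along at the transition state of path 1. On the position of the saddle points along the paths, the transition state is early in both paths.

What is the verdict between the two? Path 1 is favoured over path 2, of the paths computed. In numbers, the barrier in electronic energy above the separated molecules at ωB97M-V/def2-TZVP//B3LYP-D3(BJ)/def2-SVP in the gas phase of path 1 lies 3.1 kcal/mol below that of path 2.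

Where do the charges at the two saddle points differ? Start at the carbon end of the nitrile oxide. The charge on C5 at the transition state of path 1, 0.06 e, is more positive than that at the transition state of path 2, 0.03 e. At the oxygen end, the charge on O3 at the transition state of path 2, -0.32 e, and that at the transition state of path 1, -0.33 e, are about the same. Next come the two alkene carbons, which meet different partners on the two paths. Path 2 has a charge of -0.14 e on C1 at the transition state of path 2 and a charge of 0.00 e on C8. Path 1 has a charge of -0.06 e on C1 at the transition state of path 1 and a charge of -0.07 e on C8.

How do the two products compare? For the overall change from the two reactants to each product, the reaction energy in electronic energy between the separate, relaxed molecules of the two sides at ωB97M-V/def2-TZVP//B3LYP-D3(BJ)/def2-SVP in the gas phase on path 2, -42.9 kcal/mol, is higher than that on path 1, -44.8 kcal/mol.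

What remains is a second pair of barriers: the barrier in electronic energy above the separated molecules at B3LYP-D3(BJ)/def2-SVP in the gas phase on path 2, 8.7 kcal/mol, is higher than that on path 1, 6.7 kcal/mol.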